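`C12N([C:4](=[O:8])[O:5][C:6]([CH3:2])(C)C)C(=C(C#N)[C@@H](C=1C(=O)CC(C2)(C)C)c1ccccc1)N`

On the ring nitrogen of the reactant sits a carbonyl carbon, C4, as the drawn step shows: `C12N([C:4](=[O:8])[O:5][C:6]([CH3:2])(C)C)C(=C(C#N)[C@@H](C=1C(=O)CC(C2)(C)C)c1ccccc1)N>>CC1(C)CC(C2[C@H](C(C#N)=C(N(C=2C1)[C:4](=[O:5])[OH:8])N)c1ccccc1)=O.[CH2:2]=[C:6](C)C`. C4 bears the doubly bonded O8 and the singly bonded O5. O5 is joined to C6, which carries two plain methyl groups and the methyl carbon C2, and C2 holds H2. The same ring nitrogen is bonded to two ring alkene carbons: one belongs to an enone, and the other bears an amino group next to the cyano-bearing carbon.

This is a loss of isobutene from a tert-butyl carbamate.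

O8-H2 forms, while O5-C6 and C2-H2 break. C4-O8 drops to a single bond, C4-O5 turns into a double bond and C6-C2 becomes a double bond.

The forecaster reasoned that the tertiary centre C6 would stabilise a positive charge and make the step easier than in a primary or secondary ester. The forecaster thought that the ring nitrogen would share its lone pair with the enone and the cyano-bearing alkene and would donate less into C4. That should make the departing carbamate a somewhat better leaving group, while O8 should be a little less basic. The net effect should be a lowering of the barrier compared with simple alkyl carbamates. The forecaster thought that entropy would help the barrier only slightly because the transition state would be one molecule. For H2 the forecaster reasoned that C2 would give it up readily and that the carbamate oxygen would accept it well. The forecaster expected H2 to sit near the midpoint between C2 and O8, with the two distances nearly equal.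

In the reactant the calculation returns a C2-H2 distance of 1.09 Å at the path's start, beside O5-C6 measuring 1.47 Å at the reactant end. The saddle point shows 1.46 Å for O8-H2 and 2.32 Å for O5-C6 and 1.23 Å for C2-H2. The product has O8-H2 of length 0.98 Å in the path's last minimum.

The blind guess of 1.31 Å for O8-H2 in the transition state ended up 0.15 Å too short.

The guess of 1.32 Å for C2-H2 proved 0.09 Å too long.

What do the bonds look like at the saddle point? GFN2-xTB supplied the Wiberg bond orders. The three bonds that form or break come out with a bond order of 0.24 for O8-H2 in the transition state, a bond order of 0.57 for C2-H2 and a bond order of 0.13 for O5-C6. Around C4 the same structure shows a bond order of 1.36 for C4-O8 and a bond order of 1.49 for C4-O5. The isobutene side of the structure shows a bond order of 1.36 for C6-C2.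

How high is the climb? Gas-phase free energy (1 atm, 298 K, Grimme's treatment of low modes) is meant, measured from the path's first minimum.

The source of both geometries and energies is OrbMol v2 (a neural network potential). The potential stands in for ωB97M-V in def2-TZVPD. A small network trained on related steps at the potential's target DFT level corrected each electronic energy.

For this step the calculation arrives at a 33.1 kcal/mol barrier. One initial conformer stands behind the barrier.

The blind forecast of 35.0 kcal/mol for the barrier turned out 1.9 kcal/mol too high.

The balance of the step is a reaction energy of 10.2 kcal/mol from the first minimum to the last, with the products together as one complex. Not drawn is a hydrogen bond at all three points, from a hydrogen on nitrogen to O8. The correction enters the electronic energy only, and the thermal terms are the potential's own.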